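`[H]/N=C(/N)[CH2:3]/[C:2]([OH:9])=[CH:4]/C`

Three carbons react here, and the groups on them can be read straight off the drawing: C3 is a methylene carbon that carries an amidine carbon, C2 carries the hydroxyl oxygen O9, and C4 carries one hydrogen and a methyl group. The reaction as drawn is `[H]/N=C(/N)[CH2:3]/[C:2]([OH:9])=[CH:4]/C>>[H]/N=C(/N)[CH2:3][CH:4](C)/[C-:2]=[O+:9]/[H]`. The steps classed with this one are steps that start from one molecule, taken from a public data set and computed anew; they share one pattern of bonds with it: a carbon-carbon bond forms, a carbon-carbon bond breaks, a carbon-oxygen single bond becomes a double bond and a carbon-carbon double bond becomes a single bond. The sorting looks at the changing bonds and at which of them share an atom, at nothing beyond in the molecule; the members hold up to 10 non-hydrogen atoms.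

The reactant is an enol, with the double bond between C2 and C4 and the hydroxyl group on C2. The methylene carbon C3 links this enol to the amidine unit, whose imine nitrogen bears a hydrogen and whose other nitrogen is an amino group. C3-C2 breaks and C3-C4 forms, which gives the methylene carbon a new partner at the other end of the old double bond. C2-C4 drops to a single bond, and C2-O9 rises to a double bond. At the saddle point, C2, C3 and C4 form a three-membered ring, with O9 outside it. In the product, C4 bears C3, C2, a methyl group and one hydrogen. C2 bears C4 and O9 and, as drawn, a formal negative charge, while O9, with its hydrogen, carries a formal positive charge.

Measured from the minimum at the reactant end of the path, the two barriers share one level, B3LYP-D3(BJ)/def2-SVP, which also gave geometries and harmonic frequencies; the gas counts as ideal, 1 atm, 298.15 K; in this class one molecule passes through the saddle point. To the electronic barrier are added the changes in zero-point energy and thermal enthalpy and the entropy term, which is minus the temperature times the change in entropy. This step's barrier goes from 79.1 kcal/mol in electronic energy to 77.6 kcal/mol in free energy: by -1.5 kcal/mol. -1.3 kcal/mol is the median correction over 65 of the class's steps, and -2.2 kcal/mol to -0.6 kcal/mol holds four in five of them; the step told here lies inside that range. An estimate for a further step of the class: its electronic barrier with 1.3 kcal/mol taken off, give or take 0.9 kcal/mol; at least four counted steps in five bear that out. For this step the median correction gives 77.8 kcal/mol, the computed barrier 77.6 kcal/mol: a gap of 0.2 kcal/mol, inside the margin.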